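The step under discussion is drawn as `[CH2:6]=[CH:5]COc1[c:3]c(cc(c1Oc1ccc(cc1)-c1n[nH]nn1)O)CCC>>CCCc1cc(O)c(Oc2ccc(-c3n[nH]nn3)cc2)c2[c:3]1[C@H:5]([CH2:6])CO2`. In the reactant, C3 is the ring carbon that carries the unpaired electron. One of its ring neighbours bears the propyl group, and the other bears the oxygen of the allyl ether. That oxygen is joined to a methylene group, and this methylene is joined to C5, which is double-bonded to the terminal carbon C6. Further round the ring stand a hydroxyl group and an aryloxy group bearing a tetrazole ring; neither is attached to a reacting atom. As drawn, one bond forms, C5-C3, and C6-C5 becomes a single bond, leaving C6 as a methylene group that carries the unpaired electron. The drawing shows an attack of an aryl radical on an allyl group that makes a five-membered ring.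

Three questions are open from the drawing alone. How far apart are C5 and C3 at the saddle? How much has C6-C5 stretched there? And how high does the barrier lie? The computed structures show a C5-C3 length of 2.33 Å at the saddle point, alongside a C6-C5 distance of 1.34 Å at the saddle. Against these stand a C6-C5 distance of 1.32 Å in the path's first minimum, a C5-C3 distance of 1.53 Å at the product end and a C6-C5 distance of 1.49 Å at the path's end.

Now the energies: gas-phase electronic energy is meant, measured from the minimum at the start of the path. The origin of both geometries and energies is OrbMol v2, a neural network potential. The calculation gives a 4.1 kcal/mol barrier. Where does the step come to rest? For the step as a whole there is a reaction energy of -33.7 kcal/mol from the first minimum to the last. The barrier rests on one starting conformer. The potential was trained to match ωB97M-V with def2-TZVPD.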